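`N#Cc1cccc([C:1]2=[CH:3][C@@H:9]([B:8]3OCCO3)[CH:7]=[CH:2]2)c1`

The question is what the boryl group does on this cyclopentadiene ring, how high the barrier is and where the transition state lies. B8 sits on C9, a ring carbon that also carries one hydrogen. C9 has C3 and C7 as ring neighbours. Two oxygen atoms of a ring are bonded to B8. C1 carries the aryl ring with its cyano group, and C1 is bonded to C2 and C3. The ring carbons are C1, C3, C9, C7 and C2. The reaction as drawn is `N#Cc1cccc([C:1]2=[CH:3][C@@H:9]([B:8]3OCCO3)[CH:7]=[CH:2]2)c1>>N#Cc1cccc([C:1]2=[CH:2][C@H:7]([B:8]3OCCO3)[CH:9]=[CH:3]2)c1`. The B8-C7 bond forms and the B8-C9 bond breaks. C9-C3 rises to a double bond and C2-C1 rises to a double bond. C7-C2 drops to a single bond and C1-C3 drops to a single bond.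

The step drawn here, read from left to right, is a [1,5]-sigmatropic shift of a boryl group around a cyclopentadiene ring. The two sides of this step are mirror images of one molecule, which a drawing without stereo marks does not show: the step is degenerate.

The forecaster reasoned that the empty p orbital of boron could overlap with C9 and C7 at once. The forecaster pictured a single bridging geometry with boron roughly equidistant from both carbons. The forecaster reasoned that the two sides were alike in constitution, so the transition state should lie midway along the path. The two carbon-boron bonds should change together, with neither leading the other. The path should have one stage, with no intermediate. The forecaster expected the barrier to depend mainly on how well boron would accept electron density. It reasoned that oxygen lone pairs would weaken that acceptance and raise the barrier, but it judged that the favourable overlap in the ring would limit the cost. It thought the remote cyano-substituted aryl group would nudge the barrier up a little.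

For the path, the level is B3LYP-D3(BJ)/def2-SVP in the gas phase, the energies are given in electronic energy and a barrier is counted from the minimum at the reactant end of the path, unless something else is named. The bond orders are of Wiberg's kind, in the IAO basis. Looking at B8 with C7 and C9, 3% into the stretch of the path in which the bonds change, the electronic energy at B3LYP-D3(BJ)/def2-SVP in the gas phase stands at 2.6 kcal/mol above the minimum at the reactant end of the path; B8-C7 is 2.27 Å long (bond order 0.10), B8-C9 is 1.59 Å long (0.85). Where does the transition state lie? The transition state lies at 49% of the stretch of the path in which the bonds change. On B8 and the same two carbons, 50% into the stretch of the path in which the bonds change, the electronic energy at B3LYP-D3(BJ)/def2-SVP in the gas phase stands at 13.2 kcal/mol above the minimum at the reactant end of the path; B8-C7 is 1.77 Å long (bond order 0.51), B8-C9 is 1.78 Å long (0.50). From the point at 50% of that stretch the energy has 13.3 kcal/mol yet to fall to the minimum at the product end of the path. The whole step has a -0.1 kcal/mol reaction energy in electronic energy between the minima at the two ends of the path at B3LYP-D3(BJ)/def2-SVP in the gas phase.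

How high is the barrier? The climb comes out as a barrier of 13.2 kcal/mol in electronic energy above the minimum at the reactant end of the path at ωB97M-V/def2-TZVP//B3LYP-D3(BJ)/def2-SVP in the gas phase. Beside it stands a barrier of 13.2 kcal/mol in electronic energy above the minimum at the reactant end of the path at B3LYP-D3(BJ)/def2-SVP in the gas phase. The blind forecast of 13.0 kcal/mol for the barrier in electronic energy above the minimum at the reactant end of the path at B3LYP-D3(BJ)/def2-SVP in the gas phase lies 0.2 kcal/mol under the calculated value and counts as a hit.

B8-C7 is half changed at 48% of the stretch of the path in which the bonds change, and B8-C9 is half changed at 52% of that stretch. On the sequence of these two bonds, the blind forecast that the two bonds would change together along the path is left without a verdict here. Regarding the place of the transition state among the bond changes, the blind forecast that the transition state would be central holds: at the transition state the two forming and breaking bonds stand, on average, at 49% of their change in bond order; under 40% counts as early and over 60% as late, so it is central; the per cent of the stretch measures something else, the place on the way. For the shape of the path, the blind forecast that the path would run in one stage holds: the path has a single stage.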